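In `O=[C:9]=[CH:4]Cl.CC(C(C)C)=[C:1]=[O:7]>>C/C(C(C)C)=[C:1]1/[C@H:4](Cl)[C:9](=O)[O:7]1` two bonds have to form, C4-C1 and C9-O7, while C4-C9 and C1-O7 each drop to a single bond. Nothing leaves and nothing is added: every atom of the two reactants stands in the one product. Taking the partners one at a time makes this concrete. `O=[C:9]=[CH:4]Cl` is a ketene: C9 is its central carbon, double-bonded on one side to its oxygen and on the other to C4, and C4 carries chlorine and hydrogen. `CC(=[C:1]=[O:7])C(C)C` is a ketene as well: C1 is its central carbon, double-bonded on one side to O7 and on the other to a carbon that bears a methyl group and an isopropyl group. Each partner gives one of its two double bonds to the new ring. The chlorinated ketene contributes C4-C9, and the dialkyl ketene contributes C1-O7. The two new bonds are of different kinds, one carbon-carbon and one carbon-oxygen, and they join these pairs end to end. `C/C(=[C:1]1\[O:7][C:9](=O)[C@H:4]1Cl)C(C)C` holds a four-membered ring of three carbons and one oxygen. Read round from C1, that ring runs through C4, C9 and O7 and back to C1. The remaining double bonds stay as drawn, outside the ring: C9 keeps its carbonyl oxygen, and C1 keeps its double bond to the carbon with the methyl and isopropyl groups. Counting neighbours gives the same account: C1 and C9 each go from two neighbours to three, C4 from three to four, and O7 from one to two. C4 is a stereocentre as drawn, with chlorine, hydrogen, C9 and C1 around it. No atom in any of the three structures bears a formal charge. The question the drawings leave open is how high the barrier to this step stands. No structure was relaxed in a solvent: each number there rests on single points at the gas-phase geometries and is set against the gas phase; energies are electronic, at B3LYP-D3(BJ)/def2-SVP, the barrier counted from the complex of the two partners; 0.5 kcal/mol or less counts as about the same. For this step the calculation arrives at a barrier of 22.9 kcal/mol in the gas phase. In acetonitrile the conductor-like model lowers the barrier by 0.6 kcal/mol and SMD lowers it by 0.8 kcal/mol. In toluene the conductor-like model lowers the barrier by 0.3 kcal/mol and SMD lowers it by 0.5 kcal/mol: both count as about the same as in the gas phase. Acetonitrile and toluene leave the barrier about where the other does, 0.3 kcal/mol apart, both in the conductor-like model. By charge is meant the IAO charge. The labelled atoms are, as drawn, C4 and C9 of `O=[C:9]=[CH:4]Cl` and C1 and O7 of `CC(=[C:1]=[O:7])C(C)C`, and at them C4-C1 and C9-O7 form while C4-C9 and C1-O7 drop to single bonds. At the transition state the labelled atoms bear about as much charge, signs aside, as at the reactant end of the path. Of every 100 steps computed alike whose labelled atoms bear about as much charge, signs aside, at the transition state, acetonitrile in the conductor-like model lowers the barrier in 51, leaves it about the same in 33 and raises it in 16: this step is one of the 51 with the lower barrier; in SMD acetonitrile lowers this step's barrier.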